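`COC(=O)[C@:5]12C[C@](C)([N+](=O)[O-])[C@H:7]([CH:9]=[N:2]1)[N:1]=[N:4]2>>COC(=O)[C:5]1=[N:2][CH:9]=[CH:7][C@@](C)([N+](=O)[O-])C1.[N:1]#[N:4]`

`C[C@]1([N+](=O)[O-])C[C@@:5]2(C)[N:2]=[CH:9][C@@H:7]1[N:1]=[N:4]2>>C[C@]1([N+](=O)[O-])C[C:5](C)=[N:2][CH:9]=[CH:7]1.[N:1]#[N:4]`

Taken from left to right as drawn, each of the two reactions is a retro-Diels-Alder loss of dinitrogen from the bridged adduct of an azine and an alkene or allene.

One group is swapped between the two structures: the substituent on C5 is a methoxycarbonyl group in the methoxycarbonyl member and a methyl group in the methyl member. The atom labels are the same in both drawings, so each bond change goes for both reactions.

Left-hand side, each member: one bicyclic molecule with C5 and C7 as bridgeheads. Three two-atom bridges join them: N2 and C9, double-bonded to each other; N4 and N1, also double-bonded to each other; and a methylene linked to the carbon that carries a methyl and a nitro group.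

Right-hand side, each member: two molecules. One is dinitrogen, made of N1 and N4. The other is a six-membered ring holding C5, N2, C9 and C7.

Gone on the right: C5-N4 and N1-C7 break, so the N1 and N4 unit leaves the ring. C9-N2 drops to a single bond. New on the right: C5-N2 rises to a double bond, C7-C9 rises to a double bond, and N4-N1 is the triple bond of dinitrogen.

The changed group sits directly on an atom whose bonds change. On the left-hand side its carbon neighbour C5 is the bridgehead bonded to N2 and N4. On the right-hand side it is on C5 again, now the ring carbon of the C5-N2 double bond.

A difference of 1.0 kcal/mol or less is too close to call; above that, the lower reaction energy is the more negative or less positive one; the four numbers rest on the structures optimised in the gas phase; either member's reaction energy is a difference between the separate, relaxed molecules of the two sides: right-hand side less left-hand side; neither the kind of energy nor the level changes: each number is an electronic reaction energy at B3LYP-D3(BJ)/def2-SVP.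

The methoxycarbonyl member's reaction energy in the gas phase amounts to -35.0 kcal/mol, the methyl member's to -34.0 kcal/mol; the two differ by 1.0 kcal/mol: too close to call.

In a conductor-like polarizable continuum model of acetonitrile, -34.6 kcal/mol is computed as the reaction energy of the methoxycarbonyl member, -33.0 kcal/mol as that of the methyl member: a difference of 1.6 kcal/mol, and the methoxycarbonyl member lies lower.

Run the methyl member's reaction forwards and the methoxycarbonyl member's backwards, on paper: the energy of that exchange is the methyl member's reaction energy less the methoxycarbonyl member's.

Putting the conductor-like model of acetonitrile in place of the gas phase shifts the methoxycarbonyl member's reaction energy by +0.4 kcal/mol and the methyl member's by +1.0 kcal/mol; the difference reads +1.0 kcal/mol in the gas phase and +1.6 kcal/mol in the conductor-like model of acetonitrile and so changes by 0.6 kcal/mol.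

From 385 reactions of this class 416 pairs were formed and counted: a reaction energy shifts by 2.4 kcal/mol in the median, a difference by 0.3 kcal/mol (sizes only); eight in ten differences change by 0.7 kcal/mol at most; a lower member can be named in the gas phase in 191 pairs: in the conductor-like model of acetonitrile the same member is lower in 157, the other in none, and the call is too close in 34; this pair was itself counted for the class.

Looking ahead to the next pair of this class, take the difference in the conductor-like model of acetonitrile to be its value in the gas phase: within 0.7 kcal/mol of that value eight times out of ten; in 157 of the 191 ranked pairs the lower member stays the same; for a single reaction energy the median shift is 2.4 kcal/mol: at least twice a difference's 0.3 kcal/mol; the 0.7 kcal/mol reflects how the differences scatter, not how accurate the continuum model is.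

Carried over unchanged, this pair's difference would be off by 0.6 kcal/mol, within the 0.7 kcal/mol allowed; and a ranking is possible in the conductor-like model of acetonitrile (the methoxycarbonyl member lower) but not in the gas phase.

How often such an estimate holds was counted on some computed cases of the class; for further cases it may hold less often.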